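Note to self, drawing first: `CC(=O)OC[C:2](/[CH:7]=[CH:1]\[CH:3]=[CH:9]\C)=[C:5]=O>>CC(=O)OC[C:2]1=[CH:7][CH:1]=[CH:3][C@@H:9](C)[C:5]1=O`. C5 is the central carbon of the ketene, double-bonded to C2 on one side and to its oxygen on the other. C2 carries two further groups: an acetoxymethyl group and the chain that begins at C7. That chain runs C7, C1, C3, C9, with double bonds at C7-C1 and C3-C9, and its terminal carbon C9 holds a methyl group and one hydrogen. So the two atoms that meet are C5, a ketene carbon with no hydrogen, and C9, a chain end with a methyl group on it.

One bond forms, C5-C9, and it closes the ring. The product as drawn has a six-membered ring with a ketone carbonyl in it. In that product C9 is a saturated stereocentre bearing the methyl group, and C5 is the ketone carbon. The rest of the drawing is a shift of double bonds: C2-C7 and C1-C3 rise to a double bond, and C5-C2, C7-C1 and C3-C9 drop to a single bond. The acetoxymethyl group stays on C2.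

As drawn, from left to right, this step is a six-electron ring closure of a dienylketene to a cyclohexa-2,4-dienone.

Conventions for these notes: energies are given in electronic energy at B3LYP-D3(BJ)/def2-SVP in the gas phase, unless something else is named, and a barrier is counted from the minimum at the reactant end of the path. Also, by bond order is meant the Wiberg bond order in the IAO basis, by charge the IAO charge. The path runs in one stage.

A few things to pin down along the path. Where does the transition state lie? On the computed path, the transition state comes at 40% of the stretch of the path in which the bonds change. How far apart are C5 and C9 there, and what bond order do they have? In the calculation, at 40% of the stretch of the path in which the bonds change the electronic energy at B3LYP-D3(BJ)/def2-SVP in the gas phase is 4.6 kcal/mol above the minimum at the reactant end of the path, with C5-C9 at 2.23 Å (bond order 0.26).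

How high is the climb from the reactant end? The calculation gives a barrier of 4.6 kcal/mol in electronic energy above the minimum at the reactant end of the path at B3LYP-D3(BJ)/def2-SVP in the gas phase. Right beside it stands a barrier of 8.2 kcal/mol in electronic energy above the minimum at the reactant end of the path at ωB97M-V/def2-TZVP//B3LYP-D3(BJ)/def2-SVP in the gas phase.

Is the transition state early or late, going by the bond change? Judged by how far the bond change has come at the transition state, 25% (under 40% early, over 60% late), the transition state is early; the per cent of the stretch says where it lies on the way, which is another measure.

Where along the stretch is C5-C9 half changed? On the same path, C5-C9 is half changed at 57% of the stretch of the path in which the bonds change.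

And the last point to check on C5-C9? Then, at 96% of the stretch of the path in which the bonds change the electronic energy at B3LYP-D3(BJ)/def2-SVP in the gas phase is 18.7 kcal/mol below the minimum at the reactant end of the path, with C5-C9 at 1.64 Å (bond order 0.89). At 96% of that stretch the path is not yet at its end: the energy there lies 11.0 kcal/mol above the minimum at the product end of the path. The calculation finds a reaction energy in electronic energy between the minima at the two ends of the path at B3LYP-D3(BJ)/def2-SVP in the gas phase that comes to -29.7 kcal/mol.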